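Take the bonds that have to be made and broken, and read them off the step as drawn: `FC(F)[C:2]#[N+:9][S-:8].C1COC([C:6]#[N:1])O1>>FC(F)[c:2]1[n:9][s:8][c:6](C2OCCO2)[n:1]1`. As drawn, from left to right, this step is a 1,3-dipolar cycloaddition of a nitrile sulfide to a cyano group.

What are you looking at on the left? One molecule is the nitrile sulfide `FC(F)[C:2]#[N+:9][S-:8]`. Its reacting chain runs C2, N9, S8, with a triple bond in C2-N9, a formal plus on N9 and a formal minus on S8. The other molecule is `[N:1]#[C:6]C1OCCO1`, and its cyano group is the triple bond N1-C6. What sits at the carbons that react? C2 carries a difluoromethyl group. C6 carries a dioxolane ring, attached through the ring carbon that stands between the two oxygens.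

And on the right? You have one molecule, `FC(F)[c:2]1[n:9][s:8][c:6](C2OCCO2)[n:1]1`, a thiadiazole: a ring of five atoms, drawn with no formal charge. Which bonds are new? C2-N1 forms and S8-C6 forms, and the ring reads C2, N9, S8, C6, N1, closing back at C2. Which bonds are gone? As drawn, no pair of bonded atoms comes apart. C2-N9 and N1-C6 each join the same two atoms on both sides, triple on the left and neither of them triple on the right.

Each reaction energy is the difference between the separate, relaxed molecules of the two sides: what the product side has, less what the reactant side has; in this class two molecules become one; everything here is at B3LYP-D3(BJ)/def2-SVP in the gas phase, the geometries and harmonic frequencies too. In electronic energy the reaction energy is -60.9 kcal/mol, with zero-point energy -57.0 kcal/mol: this step's correction comes to +3.9 kcal/mol. The correction is a change in zero-point energy, the energy that every vibration keeps even at absolute zero: where two molecules join, part of their translation and rotation turns into new vibrations, which add to the product side's zero-point energy. For the 22,029 computed steps of whatever class in which two molecules become one, the largest with 28 non-hydrogen atoms, the corrections centre on a median of +4.5 kcal/mol, with four in five between +3.4 kcal/mol and +5.6 kcal/mol; for a similar step of a class not counted here: add 4.5 kcal/mol to its electronic reaction energy; margin 1.1 kcal/mol. That margin comes from the classes counted, most of them cycloadditions, and holds less often outside them. Counting this class alone, 61 steps give a median correction of +3.7 kcal/mol, four in five between +3.4 kcal/mol and +4.9 kcal/mol; the step told here stands inside that range. With the class known, add 3.7 kcal/mol to a further step's electronic reaction energy to get the one with zero-point energy, with a margin of 1.2 kcal/mol (how far that range reaches from its median); a margin here is on the correction alone, not on the reaction energy's own accuracy. Worked on this step, the rule by the count of molecules gives -56.4 kcal/mol; computed: -57.0 kcal/mol; 0.6 kcal/mol apart, inside the count's margin of 1.1 kcal/mol. The class's rule yields -60.9 kcal/mol plus 3.7 kcal/mol, that is -57.2 kcal/mol, and leaves 0.2 kcal/mol to the computed -57.0 kcal/mol: inside the class's margin of 1.2 kcal/mol; here the class's rule comes nearer.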